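Look at this drawing with me, and for now take nothing else: `C(S/[CH:5]=[C:6](/[O:7][CH2:1][CH:4]=[CH2:2])c1nc(C(C)(C)C)on1)Cc1ccc(cc1)OC>>n1oc(nc1[C:6](=[O:7])[C@H:5]([CH2:2][CH:4]=[CH2:1])SCCc1ccc(cc1)OC)C(C)(C)C`. What was the forecaster's first thought on seeing it? The forecaster thought that the oxadiazole ring on C6 should shape this step. The drawing shows the Claisen rearrangement of an allyl enol ether. Read the bonds off the drawing yourself: C1-O7 breaks, C2-C5 forms, O7-C6 becomes a double bond, C6-C5 becomes a single bond, C4-C1 becomes double, and C2-C4 becomes single.

What would that ring do? The forecaster pictured it as an electron-poor acceptor. It reasoned that the ring should stabilise enolate-like charge on the O7, C6 and C5 fragment. It expected slight cationic character on the allyl part. The forecaster argued that this polarisation should lower the barrier. And the sulfur on C5? The forecaster thought that its polarisable lone pairs should help a little. It expected the added substitution at C5 to offset part of that gain.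

What about the lengths at the saddle point? The forecaster reasoned that the acceptor should stretch C1-O7 further than in the parent system. It expected C2-C5 to remain long. The forecaster argued that the sulfur-substituted C5 should be approached late. It pictured the transition state as dissociative in character.

Now open the calculation. Both energies and geometries were obtained with OrbMol v2 (a neural network potential). The scale is gas-phase electronic energy, from the starting minimum.

How high is the barrier? This step has a 28.8 kcal/mol barrier. The blind guess of 25.0 kcal/mol for the barrier came out 3.8 kcal/mol too low. And what does the whole step give you in energy? The calculation shows a reaction energy of -15.6 kcal/mol, between the minima at either end. The path was traced from a single starting conformer.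

Now look at the transition state bond by bond. The bond orders are Wiberg values, taken from GFN2-xTB. For the two bonds drawn as breaking and forming, you find a bond order of 0.44 for C1-O7 in the transition state and a bond order of 0.34 for C2-C5. Among the atoms O7, C6 and C5, you find a bond order of 1.37 for O7-C6 and a bond order of 1.35 for C6-C5. Among the allyl carbons, you find a bond order of 1.38 for C4-C1 and a bond order of 1.52 for C2-C4.

What do the distances say? Take C1-O7, the bond that breaks. You see C1-O7 at 1.44 Å at the start of the path. You then read C1-O7 at 1.89 Å at the transition state. The forecast of 2.05 Å for C1-O7 ended up 0.16 Å too long.

Turn to C2-C5, the bond that forms. You see C2-C5 at 1.54 Å at the path's end. You then read C2-C5 at 2.17 Å at the saddle point. The forecast of 2.40 Å for C2-C5 proved 0.23 Å too long. The potential was fitted to ωB97M-V/def2-TZVPD. To agree with DFT on similar steps, the energy of the saddle point was lowered by three tenths of a kcal/mol.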